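`COC(=O)C[C:9]#[N+:1][S-:8].c1coc([C:6]#[CH:7])c1`

What stands on the reacting atoms as drawn? C9 of the nitrile sulfide carries a methylene group, and that methylene carries a methyl ester group. C6 of the alkyne carries a furan ring, attached at the ring carbon next to the ring oxygen, and C7 carries one hydrogen. N1 is bonded to C9 and S8 alone, S8 to N1 alone, with a formal plus charge on N1 and a formal minus charge on S8.

The whole step reads `COC(=O)C[C:9]#[N+:1][S-:8].c1coc([C:6]#[CH:7])c1>>COC(=O)C[c:9]1[n:1][s:8][cH:7][c:6]1-c1ccco1`.

The step drawn here, read from left to right, is a 1,3-dipolar cycloaddition of a nitrile sulfide to an alkyne.

What are the molecules on each side? The left side holds two: the nitrile sulfide, with a triple bond at C9-N1 and a chain that ends in S8, and the terminal alkyne, with a triple bond at C6-C7. The right side holds one molecule, an isothiazole, a ring of five atoms that bears a furan ring and the methylene ester arm.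

Which bonds are new? C9-C6 forms and S8-C7 forms. The new ring runs C9, N1, S8, C7, C6 and closes at C9.

Which bonds are gone? No pair of atoms parts in this step. Each of the two pairs joined by a triple bond on the left stands joined by a ring bond on the right.

What lies next to what in the product? The methylene ester arm on C9 and the furan ring on C6 stand on neighbouring ring atoms, and C7, with its hydrogen, is bonded to S8.

Both levels are run on one set of geometries, from B3LYP-D3(BJ)/def2-SVP; a reaction energy is the difference between the separate, relaxed molecules of the two sides; the comparison is of electronic energies in the gas phase.

This step's reaction energy is -85.7 kcal/mol at B3LYP-D3(BJ)/def2-SVP and -91.4 kcal/mol at ωB97M-V/def2-TZVP, a shift of -5.7 kcal/mol.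

Within the class, over 396 counted steps, the median shift is -6.5 kcal/mol, with eight of ten between -8.3 kcal/mol and -4.7 kcal/mol; this step is among those counted and lies inside that span.

As to a further step of the class, its reaction energy at B3LYP-D3(BJ)/def2-SVP less 6.5 kcal/mol stands for the one at ωB97M-V/def2-TZVP, allowing 1.8 kcal/mol, that span's farthest reach from its median; such a margin covers the move from one level to the other and says nothing of the error left at the second.

For this step the rule yields -85.7 kcal/mol less 6.5 kcal/mol, that is -92.2 kcal/mol, against -91.4 kcal/mol at ωB97M-V/def2-TZVP; the two values lie 0.8 kcal/mol apart, inside the margin.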